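`FC(F)(F)[C:4]([CH:2]=[C:5]=[O:9])=[O:7].C[C:10](CC(F)(F)F)=[O:3]>>C[C@:10]1(CC(F)(F)F)[O:7][C:4](C(F)(F)F)=[CH:2][C:5](=[O:9])[O:3]1`

`c1ccc([C:4]([CH:2]=[C:5]=[O:9])=[O:7])cc1.C[C:10](CC(F)(F)F)=[O:3]>>C[C@@:10]1(CC(F)(F)F)[O:7][C:4](c2ccccc2)=[CH:2][C:5](=[O:9])[O:3]1`

Taken from left to right as drawn, the one reaction is a [4+2] cycloaddition of an alpha-oxoketene with a carbonyl compound to a 1,3-dioxin-4-one and so is the other.

The ketone is the same in both reactions: in the trifluoromethyl member and in the phenyl member alike, C10 is double-bonded to O3 and carries a methyl group and a methylene group that ends in a trifluoromethyl group. That group belongs to the ketone and is distinct from the group on C4. The other molecule on the left-hand side has a ketene end in each member, with C5 double-bonded to C2 and to O9; C2 is bonded to the carbonyl carbon C4, which is double-bonded to O7. The right-hand side of each member is a single molecule with a six-membered ring. Its atoms, taken round the ring, are C10, O7, C4, C2, C5 and O3. Two bonds form, in both members alike: O7-C10 and C5-O3 are the new bonds. C10-O3, O7-C4 and C2-C5 each drop to a single bond, and C4-C2 rises to a double bond. The one group that is changed is the group on C4: a trifluoromethyl group in the trifluoromethyl member, a phenyl group in the phenyl member. On the left-hand side it stands on the carbonyl carbon C4; on the right-hand side it stands on the ring carbon C4, between O7 and C2. On both sides, then, it is attached directly to an atom whose bonds change, and it is one atom away from O7, which takes a new bond.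

A difference of 1.0 kcal/mol or less is too close to call; above that, the lower reaction energy is the more negative or less positive one; structures are not part of the comparison: reactants and products are those optimised at B3LYP-D3(BJ)/def2-SVP for both levels; the four reaction energies are electronic energies, computed for the gas phase; either member's reaction energy is a difference between the separate, relaxed molecules of the two sides: right-hand side less left-hand side.

For the reaction energy at B3LYP-D3(BJ)/def2-SVP the calculation returns -29.2 kcal/mol for the trifluoromethyl member and -32.2 kcal/mol for the phenyl member: the phenyl member is lower in reaction energy by 3.0 kcal/mol.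

At B3LYP-D3(BJ)/def2-TZVP, -20.4 kcal/mol is computed as the reaction energy of the trifluoromethyl member, -23.6 kcal/mol as that of the phenyl member; the two differ by 3.2 kcal/mol, with the phenyl member the lower.

The difference, the phenyl member's reaction energy less the trifluoromethyl member's, is what a formal exchange would cost or give: the phenyl member's reaction forwards together with the trifluoromethyl member's backwards.

The shifts from B3LYP-D3(BJ)/def2-SVP to B3LYP-D3(BJ)/def2-TZVP are +8.8 kcal/mol (the trifluoromethyl member) and +8.6 kcal/mol (the phenyl member); with its sign, the difference is -3.0 kcal/mol before and -3.2 kcal/mol after the change, 0.2 kcal/mol apart.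

For this class the count runs over 824 pairs, which draw on 468 reactions: a pair's difference changes by a median of 0.5 kcal/mol, against 7.5 kcal/mol for a reaction energy alone, both as sizes; in eight pairs out of ten the change is 1.0 kcal/mol or less; a lower member is named at B3LYP-D3(BJ)/def2-SVP in 551 pairs; at B3LYP-D3(BJ)/def2-TZVP that member stays lower in 502, gives way in none, and the call is too close in 49; this pair was itself counted.

Looking ahead to the next pair of this class, the difference at B3LYP-D3(BJ)/def2-SVP serves as the estimate at B3LYP-D3(BJ)/def2-TZVP, to within 1.0 kcal/mol eight times out of ten; the ranking is kept in 502 of 551 ranked pairs; for a single reaction energy the median shift is 7.5 kcal/mol, two times the difference's 0.5 kcal/mol or more; the counts compare one setting with the other and give no verdict on either level.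

This pair: a change of 0.2 kcal/mol in the difference, within the 1.0 kcal/mol that covers eight pairs in ten; and the phenyl member keeps the lower reaction energy from B3LYP-D3(BJ)/def2-SVP to B3LYP-D3(BJ)/def2-TZVP.

How often such an estimate holds was counted on some computed cases of the class; for further cases it may hold less often.

On the same geometries the more reliable ωB97M-V/def2-TZVP gives reaction energies of -27.2 kcal/mol for the trifluoromethyl member and -29.6 kcal/mol for the phenyl member.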